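Start with what sits on the reacting atoms in the reaction as drawn: `C[Se@@:8](=[O:7])[CH2:5][CH2:2]c1cccc(Cl)c1>>C[Se:8][OH:7].Clc1cccc([CH:2]=[CH2:5])c1`. The step drawn here, read from left to right, is a selenoxide syn elimination.

What does Se8 carry? It holds a methyl group, a double bond to O7 and a single bond to C5, and the drawing fixes its configuration. What stands next along the chain? C5 is a methylene carbon, joined to Se8 on one side and to C2 on the other. C2 is a methylene carbon too, and it carries H2 and an aryl ring with chlorine meta to the chain. Which bonds change? H2-C2 breaks and H2-O7 forms. C5-Se8 breaks, Se8-O7 drops to a single bond, and C2-C5 rises to a double bond. What do you get? You get two molecules. One is a small selenium compound, in which Se8 bears the methyl group and a hydroxyl group made of O7 and the former H2. The other is a styrene, in which C5 is the terminal methylene of the vinyl group and C2 bears the ring.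

The level is B3LYP-D3(BJ)/def2-SVP throughout, and the kind of energy is electronic; the geometries are those optimised in the gas phase, and a solvent model enters by single-point energies on them; every barrier is taken from the reactant at its lowest located minimum. This step's barrier is 18.3 kcal/mol in the gas phase and 19.0 kcal/mol in a conductor-like polarizable continuum model of toluene, and the shift is +0.7 kcal/mol. Taking the 134 counted steps of the class together, the barrier shifts by a median of +1.1 kcal/mol, in eight of ten steps by +0.4 kcal/mol to +1.5 kcal/mol; this step belongs to those counted and lies within that span. With a further step of the class in view, add 1.1 kcal/mol to its barrier in the gas phase to estimate the one in the conductor-like model of toluene, plus or minus 0.7 kcal/mol, the span's greatest distance from the median; no error of a continuum model is in that margin, only the spread of the shift; at 0.7 kcal/mol the margin is over half of the median's 1.1 kcal/mol: the rule says which way the barrier shifts rather than how far. With this step's own numbers the rule reads 18.3 kcal/mol plus 1.1 kcal/mol, or 19.4 kcal/mol; computed in the conductor-like model of toluene, the barrier is 19.0 kcal/mol, a distance of 0.4 kcal/mol, inside the margin; with nothing added the gap would be 0.7 kcal/mol.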